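The forecaster could see the structures, the bonds that change, the level and the medium, and it could see no number of the calculation. The step is drawn like this: `Fc1ccc(C[C@@H]2CCC[N:4](C2)C/C=C/NC(=O)Nc2cccc(c2)C(=O)C)cc1.[Cl:3][CH2:7]C(NC)=O>>CNC(=O)[CH2:7][N@+:4]1(C/C=C/NC(=O)Nc2cccc(C(C)=O)c2)CCC[C@@H](Cc2ccc(F)cc2)C1.[Cl-:3]`. The drawing shows a substitution of halide by a tertiary amine. N4 is the nitrogen of a six-membered ring, and it also carries the chain that ends in the urea and the acetyl-bearing benzene ring. C7 is the methylene carbon of the chloroacetamide, joined to Cl3 and to the amide carbonyl. Between the two sides N4-C7 forms and C7-Cl3 breaks. In the product N4 carries a positive charge, with chloride as the separate ion.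

The forecaster reasoned that two neutral partners becoming a pair of ions should be costly. It reasoned that the amide carbonyl next to C7 should make that carbon easier to attack. The forecaster judged that N4 should be a good donor, though its substituents might get in the way somewhat. It thought that the urea hydrogens could fold around toward the leaving chloride and ease the growing negative charge. The forecaster assumed that contacts between the partners in the reactants would cancel part of this advantage. It concluded that the activation and the help at chloride should bring the barrier down below that of unactivated cases. The forecaster argued that the activated carbon and strong nucleophile should make the transition state somewhat earlier than in the smallest amine cases. It expected the carbon-chlorine bond to be clearly stretched and the nitrogen-carbon bond fairly advanced, with a product-like distribution of charge.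

Both energies and geometries were produced by OrbMol v2, a neural network potential. The measure is gas-phase electronic energy, from the two partners' complex, except where stated. The calculation arrives at a barrier of 27.9 kcal/mol. The blind forecast of 19.0 kcal/mol for the barrier ended up 8.9 kcal/mol too low. The barrier rests on one starting conformer.

Wiberg bond orders and charges come from GFN2-xTB. The computed structure has N4-C7-Cl3 at 167° at the saddle point. With it come N4-C7 with a bond order of 0.35 in the transition state and C7-Cl3 with a bond order of 0.51. On the two molecules, the substrate has given up charge at the transition state, and the chloroacetamide has taken up charge at the transition state.

The breaking bond shows C7-Cl3 measuring 1.79 Å in the path's first minimum, next to a C7-Cl3 distance of 2.31 Å in the transition structure. The forecast of 2.36 Å for C7-Cl3 lay 0.05 Å too long. The forming bond shows N4-C7 measuring 1.51 Å at the product end of the path, next to an N4-C7 distance of 2.06 Å in the transition structure. The guess of 2.03 Å for N4-C7 turned out 0.03 Å too short. The potential stands in for ωB97M-V/def2-TZVPD.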